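Look at what the drawing puts on the reacting atoms: `O=C1CC[N+:8](=[CH2:2])[N-:6]1.C/[CH:3]=[CH:5]/[N+](=O)[O-]>>C[C@@H:3]1[N:6]2C(=O)CC[N:8]2[CH2:2][C@H:5]1[N+](=O)[O-]`. N6 bears the formal negative charge and stands next to the ring carbonyl group. N8 bears the formal positive charge and is double-bonded to the methylene end C2. On the alkene, C3 bears a methyl group and C5 bears the nitro group. What has to change? C2-C5 forms, N6-C3 forms, C2-N8 drops to a single bond and C5-C3 drops to a single bond.

The step drawn here, read from left to right, is a 1,3-dipolar cycloaddition of an azomethine imine to an alkene. The transition state has the exo shape. How high is its barrier? Is that one number, or does it move with the kind of energy you take and with the point you count from?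

Keep one convention in mind from here on: unless the sentence names something else, read every energy as electronic energy at ωB97M-V/def2-TZVP on geometries from B3LYP-D3(BJ)/def2-SVP in the gas phase and every barrier as measured from the separated molecules. In the calculation, the saddle point lies behind a 6.2 kcal/mol barrier at ωB97M-V/def2-TZVP//B3LYP-D3(BJ)/def2-SVP in the gas phase, in electronic energy, above the separated molecules.

Now go through the kinds of energy, one at a time. Zero-point energy is the vibrational energy that a molecule keeps even in its lowest vibrational state. Once you include it, you read an 8.3 kcal/mol barrier at ωB97M-V/def2-TZVP//B3LYP-D3(BJ)/def2-SVP in the gas phase, in electronic energy with zero-point energy, above the separated molecules. What about enthalpy? Here the same saddle point stands behind a 7.4 kcal/mol barrier at ωB97M-V/def2-TZVP//B3LYP-D3(BJ)/def2-SVP in the gas phase, in enthalpy, above the separated molecules. And free energy? The calculation yields a 22.3 kcal/mol barrier at ωB97M-V/def2-TZVP//B3LYP-D3(BJ)/def2-SVP in the gas phase, in free energy (harmonic, 1 atm), above the separated molecules. Give the low modes their own treatment, and the figure is a 22.5 kcal/mol barrier at ωB97M-V/def2-TZVP//B3LYP-D3(BJ)/def2-SVP in the gas phase, in free energy (low modes after Grimme, 1 atm), above the separated molecules. Now the standard state, in both treatments: the saddle point stands behind a 20.4 kcal/mol barrier at ωB97M-V/def2-TZVP//B3LYP-D3(BJ)/def2-SVP in the gas phase, in free energy (harmonic, 1 M), above the separated molecules and a 20.6 kcal/mol barrier at ωB97M-V/def2-TZVP//B3LYP-D3(BJ)/def2-SVP in the gas phase, in free energy (low modes after Grimme, 1 M), above the separated molecules.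

Where does the count start? So far it has started from the separated molecules. Take the complex of the two partners as the zero, and the calculation places the saddle point behind a 15.6 kcal/mol barrier at ωB97M-V/def2-TZVP//B3LYP-D3(BJ)/def2-SVP in the gas phase, in electronic energy, above the complex of the two partners. With free energy on that zero, you read a 20.7 kcal/mol barrier at ωB97M-V/def2-TZVP//B3LYP-D3(BJ)/def2-SVP in the gas phase, in free energy (harmonic, 1 M), above the complex of the two partners. How far apart do the two zeros lie? Counted from the complex of the two partners the barrier in electronic energy at B3LYP-D3(BJ)/def2-SVP in the gas phase is 13.0 kcal/mol higher than counted from the separated molecules. The depth of the complex is no sharp number here: in a double-zeta basis close partners borrow each other's basis functions, and that lowers both the complex and the transition state by a few kcal/mol against the separated molecules.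

Where does the step lead? The path shows a reaction energy of -34.8 kcal/mol at ωB97M-V/def2-TZVP//B3LYP-D3(BJ)/def2-SVP in the gas phase, in electronic energy, between the minima at the two ends of the path. The calculation also gives a reaction energy of -28.9 kcal/mol at B3LYP-D3(BJ)/def2-SVP in the gas phase, in electronic energy, between the minima at the two ends of the path.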